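`CCC[C:5]#[N+:8][N-:3][C:4](c1ccccc1)=[O:6]`

Bonds to make and break, by label: C5-O6 is the one new bond in `CCC[C:5]#[N+:8][N-:3][C:4](c1ccccc1)=[O:6]>>CCC[c:5]1[n:8][n:3][c:4](-c2ccccc2)[o:6]1`, and nothing is broken outright.

As drawn, from left to right, this step is a ring closure of an N-acyl nitrile imine to a 1,3,4-oxadiazole.

Start with the reactant, `CCC[C:5]#[N+:8][N-:3][C:4](c1ccccc1)=[O:6]`. It is an open chain, and its one ring is the phenyl ring. At one end a propyl chain is attached to C5. C5 is joined by a triple bond to N8, which carries the formal plus charge. N8 is joined to N3, which carries the formal minus charge. N3 is singly bonded to C4, and C4 carries the phenyl ring and a double bond to O6. C5 and O6 are the two atoms that meet: C5 is the carbon of the triple bond, O6 the carbonyl oxygen, and three atoms lie between them, N8, N3 and C4.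

Besides the new bond, three bonds change their order. C4-O6 drops to a single bond. N3-C4 rises to a double bond. C5-N8 is a triple bond in the reactant and a double bond in the product written with alternating bonds. The two nitrogens stay bonded to each other. No atom leaves and no hydrogen shifts, and the propyl chain and the phenyl ring stay off the list of changing bonds.

The product, `CCC[c:5]1[n:8][n:3][c:4](-c2ccccc2)[o:6]1`, has no formal charges as drawn. What is new in it is a five-membered ring of two carbons, two nitrogens and one oxygen, with O6 now bridging C5 and C4, the propyl chain on C5 and the phenyl ring on C4.

The geometries come from B3LYP-D3(BJ)/def2-SVP; the barriers, electronic energies in the gas phase, count from the reactant at its lowest located minimum. Between B3LYP-D3(BJ)/def2-SVP and ωB97M-V/def2-TZVP this step's barrier moves by -2.0 kcal/mol: from 7.7 kcal/mol to 5.7 kcal/mol. Eight of ten of the 97 steps of its class computed alike show a move between -2.3 kcal/mol and -1.4 kcal/mol, with a median of -1.6 kcal/mol: this step lies inside that span. In eight of ten or more of these steps the class's median, added to the barrier at B3LYP-D3(BJ)/def2-SVP, gave the barrier at ωB97M-V/def2-TZVP to within 0.7 kcal/mol: on a next step of the class computed alike allow for that much. This step's own sum, 6.1 kcal/mol, misses its barrier at ωB97M-V/def2-TZVP by 0.4 kcal/mol: within the allowance; with nothing added the two barriers lie 2.0 kcal/mol apart; this step is itself among the 97 steps counted.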